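What happens, bond by bond, when this selenide meets this peracid, and how high is the barrier?

Let us begin with what the drawing shows. The reaction is `CC(C)[Se:1]C.C[C:7](=[O:5])[O:4][OH:2]>>CC(C)[Se@:1](C)=[O:2].C[C:7]([OH:5])=[O:4]`. Se1 carries a methyl group and an isopropyl group. O2 sits at the end of the peroxide chain, bonded to H2 and to O4. O4 is joined to C7, and C7 carries a methyl group and the doubly bonded O5. As drawn, from left to right, this step is an oxidation of a selenide to the selenoxide by a peracid. As drawn, Se1-O2 forms, H2-O5 forms, O2-H2 breaks and O2-O4 breaks. So O2 moves over to selenium, and H2 ends up on O5.

From these structures alone, what would one expect? The forecaster reasoned that Se1 should attack O2 as a good nucleophile while O2-O4 stretched. The forecaster argued that the making of Se1-O2 and the breaking of O2-O4 would be coupled through the same orbital interaction, so Se1-O2 and O2-O4 should change together. The forecaster expected the shift of H2 from O2 to O5 to come after the barrier, once O2 had largely detached from O4. That should make a path of two stages, oxygen transfer and then proton relay. The forecaster concluded that a strong nucleophile and a strongly exothermic reaction should give an early transition state and a low barrier.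

Now to the calculation. Barriers are counted from the complex of the two partners; unless something else is named they are given in electronic energy, in the gas phase, at B3LYP-D3(BJ)/def2-SVP. In what comes next, bond orders are Wiberg bond orders in the IAO basis and charges are IAO charges.

Where does the top of the climb lie? The transition state comes at 29% of the stretch of the path in which the bonds change. Look at Se1, O2, O4 and H2 there: 29% into the stretch of the path in which the bonds change, the electronic energy at B3LYP-D3(BJ)/def2-SVP in the gas phase stands at 10.1 kcal/mol above the complex of the two partners; Se1-O2 is 2.37 Å long (bond order 0.36), H2-O5 is 1.75 Å long (0.11), O2-H2 is 0.99 Å long (0.75), O2-O4 is 1.74 Å long (0.60).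

How high is that climb? The calculation gives a barrier of 17.2 kcal/mol in electronic energy above the complex of the two partners at ωB97M-V/def2-TZVP//B3LYP-D3(BJ)/def2-SVP in the gas phase. The path's own profile has a barrier of 10.1 kcal/mol in electronic energy above the complex of the two partners at B3LYP-D3(BJ)/def2-SVP in the gas phase. The blind forecast of 9.0 kcal/mol for the barrier in electronic energy above the complex of the two partners at B3LYP-D3(BJ)/def2-SVP in the gas phase came out 1.1 kcal/mol too low, which counts as a hit.

On the position of this point, the blind forecast that the transition state would be early holds: judged by how far the bond changes have come at the transition state, 21% on average (under 40% early, over 60% late), the transition state is early; the per cent of the stretch says where it lies on the way, which is another measure.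

Do O2-O4 and O2-H2 change together, or one after the other? Along the path O2-H2 lags behind O2-O4. Take O2-O4: O2-O4 reaches half of its change at 38% of the stretch of the path in which the bonds change. Then O2-H2: O2-H2 reaches half of its change at 92% of that stretch.

As for the pair Se1-O2 and O2-O4, the blind forecast that the two bonds would change together along the path is left without a verdict here.

Now follow H2, the atom that O2 hands over to O5, at a point on the other side of the barrier: 99% into the stretch of the path in which the bonds change, the electronic energy at B3LYP-D3(BJ)/def2-SVP in the gas phase stands at 15.8 kcal/mol below the complex of the two partners; Se1-O2 is 1.76 Å long (bond order 1.05), H2-O5 is 1.11 Å long (0.59), O2-H2 is 1.45 Å long (0.26), O2-O4 is 2.39 Å long (0.03). At 99% of that stretch the path is not yet at its end: the energy there lies 22.2 kcal/mol above the minimum at the product end of the path. The step has a reaction energy of -38.0 kcal/mol in electronic energy between the minima at the two ends of the path at B3LYP-D3(BJ)/def2-SVP in the gas phase. The blind forecast that the path would run in two stages does not hold: the path runs in one stage.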